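Which frontier orbitals are on offer in `CC(=O)[CH:8]=[N+:3]=[N-:5].CCO[CH:7]=[C:6](C)C>>CCO[C@H:7]1[C@H:8](C(C)=O)[N:3]=[N:5][C:6]1(C)C`, where partner A is `CC(=O)[CH:8]=[N+:3]=[N-:5]`, which bears N3, N5 and C8, and partner B is `CCO[CH:7]=[C:6](C)C`, which bears C6 and C7? For partner A the calculation places the HOMO of partner A at -6.9 eV at B3LYP-D3(BJ)/def2-SVP and the LUMO of partner A at -2.2 eV at B3LYP-D3(BJ)/def2-SVP. Partner B has the HOMO of partner B at -5.6 eV at B3LYP-D3(BJ)/def2-SVP and the LUMO of partner B at 1.0 eV at B3LYP-D3(BJ)/def2-SVP. Which pairing of a filled with an empty orbital has the narrower gap? The gap from the HOMO of partner B to the LUMO of partner A at B3LYP-D3(BJ)/def2-SVP, 3.5 eV, is smaller than the gap from the HOMO of partner A to the LUMO of partner B at B3LYP-D3(BJ)/def2-SVP, 7.8 eV.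

As drawn, from left to right, this step is a 1,3-dipolar cycloaddition of a diazo compound to an alkene.

What does the drawing demand? C8 bears a hydrogen and a carbonyl group that carries a methyl group, and N3 links C8 to N5. C7 bears a hydrogen and an ethoxy group, and C6 bears two methyl groups. Two bonds have to form, C8-C7 and N5-C6, so the atoms C8, N3, N5, C6 and C7 close into a ring of five atoms. C8-N3 drops to a single bond, and so does C7-C6. Those are the drawn changes, and none of them tells us what the saddle point looks like.

How far apart are the reacting ends there? The optimised structure has C8-C7 at 2.29 Å and N5-C6 at 2.15 Å at the transition state. For comparison, the finished ring has C8-C7 measuring 1.53 Å at the product end of the path and N5-C6 measuring 1.50 Å. Where does that place the saddle point on the path? The saddle point is early.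

Now for the bonds themselves: the bond orders are of Wiberg's kind, in the IAO basis and the charges are IAO charges, at B3LYP-D3(BJ)/def2-SVP. How far has each new bond come? C8-C7 stands at 32% of its change in bond order at the transition state, and N5-C6 stands at 37% of its change in bond order. The bond order of C8-C7 at the transition state, 0.32, and that of N5-C6, 0.35, are about the same. The calculation assigns the saddle point a synchronicity of 0.93 at the transition state. What of the bonds already present? The same structure has C8-N3 with a bond order of 1.19 at the transition state, C7-C6 with a bond order of 1.42 and N3-N5 with a bond order of 2.25. Does any intermediate interrupt the way? The path has a single stage.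

Which partner actually gives electrons? Partner B has given up 0.10 e of charge at the transition state, and partner A has taken up 0.10 e of charge at the transition state.

Only now is the height worth asking about, and a height needs a convention: unless something else is named, an energy here is an electronic energy at B3LYP-D3(BJ)/def2-TZVP on geometries from B3LYP-D3(BJ)/def2-SVP in the gas phase and a barrier is counted from the complex of the two partners. How high is the climb? The calculation arrives at a barrier of 25.9 kcal/mol at B3LYP-D3(BJ)/def2-TZVP//B3LYP-D3(BJ)/def2-SVP in the gas phase, in electronic energy, above the complex of the two partners.

What does it cost to bend each partner into shape, and what does their contact pay back? The 27.6 kcal/mol of electronic energy to distort partner A, the 10.7 kcal/mol of electronic energy to distort partner B and the electronic interaction energy of -22.7 kcal/mol between them add up to the barrier of 15.6 kcal/mol in electronic energy above the separated molecules at B3LYP-D3(BJ)/def2-SVP in the gas phase.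

One question remains: where does the step end? The two ends of the path are separated by a -12.4 kcal/mol reaction energy at B3LYP-D3(BJ)/def2-TZVP//B3LYP-D3(BJ)/def2-SVP in the gas phase, in electronic energy, between the minima at the two ends of the path. With the geometries unchanged, a better level, ωB97M-V/def2-TZVP, gives this step a barrier of 27.5 kcal/mol above the complex of the two partners and a reaction energy of -24.8 kcal/mol.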